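Bonds to make and break in `CCC[CH2:6][OH:3].FC[CH:1]=[O:2]>>CCC[CH:6]=[O:3].FC[CH2:1][OH:2]`: H6-C1 and H3-O2 form, H6-C6 and O3-H3 break. The step drawn here, read from left to right, is an uncatalysed transfer of two hydrogens from an alcohol to a carbonyl group.

Reading the structures: C6 carries H6 and the oxygen O3, and O3 carries H3. On the other side, C1 is the carbonyl carbon and O2 its oxygen. H6 goes from carbon to carbon, H3 from oxygen to oxygen. C6-O3 rises to a double bond, and `CCCCO` ends up as `CCCC=O`. C1-O2 drops to a single bond, and `O=CCF` ends up as `OCCF`. The fluorine and the propyl chain take no part in the bond changes.

Note to self on the geometries: the saddle point and the minima on both sides were optimised at B3LYP-D3(BJ)/def2-SVP in gas phase. The other two levels, B3LYP/def2-SVP and PBE0-D3(BJ)/def2-TZVP, are single points on those structures. Open questions, then. What does leaving the geometry's own level do to the barrier? How high is the barrier at each level? And what is the energy between the two sides at each level?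

The setting, unless another is named: electronic energy, B3LYP-D3(BJ)/def2-SVP, the gas phase, with a barrier measured from the separated molecules.

Shifts before barriers. The dispersion term comes up first. At B3LYP-D3(BJ)/def2-SVP, in electronic energy, the D3(BJ) dispersion term lowers the barrier, counted from the separated molecules, by 4.3 kcal/mol. Next, a different functional and a different basis set in one move. In electronic energy in the gas phase, the change from B3LYP-D3(BJ)/def2-SVP to PBE0-D3(BJ)/def2-TZVP//B3LYP-D3(BJ)/def2-SVP raises the barrier, counted from the separated molecules, by 1.6 kcal/mol.

Now the barriers themselves, in the same order of levels. In the calculation, keeping the structures of the saddle point and of the minima on both sides as B3LYP-D3(BJ)/def2-SVP gave them, the barrier in electronic energy above the separated molecules in the gas phase is 16.8 kcal/mol at B3LYP-D3(BJ)/def2-SVP, 21.1 kcal/mol at B3LYP/def2-SVP and 18.4 kcal/mol at PBE0-D3(BJ)/def2-TZVP.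

Last, the energy between the two sides, again with the geometry's own level at the head. The calculation gives a reaction energy that comes to -5.7 kcal/mol between the separate, relaxed molecules of the two sides, in electronic energy at B3LYP-D3(BJ)/def2-SVP in the gas phase. Next comes a reaction energy that comes to -5.8 kcal/mol between the separate, relaxed molecules of the two sides, in electronic energy at B3LYP/def2-SVP//B3LYP-D3(BJ)/def2-SVP in the gas phase. The third entry is a reaction energy that comes to -5.6 kcal/mol between the separate, relaxed molecules of the two sides, in electronic energy at PBE0-D3(BJ)/def2-TZVP//B3LYP-D3(BJ)/def2-SVP in the gas phase. Outside that comparison, ωB97M-V/def2-TZVP, which benchmarks usually find more accurate, gives this step a barrier of 25.8 kcal/mol on the same geometries.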